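The discussion starts at the reactant end of the path, with the two molecules as drawn. One is `CC(C)/[CH:9]=[S+:3]/[O-:8]`: C9 carries a hydrogen and an isopropyl group and is joined by a double bond to S3, which bears a formal positive charge, and S3 is joined by a single bond to O8, which bears a formal negative charge. The atoms C9, S3 and O8 make up a chain with carbon at one end and oxygen at the other. The second molecule is `Clc1cccc([C:2]#[CH:5])c1`: C2 and C5 are linked by a triple bond, C5 carries a hydrogen, and C2 carries a benzene ring with a chlorine in the meta position.

The reaction as drawn is `CC(C)/[CH:9]=[S+:3]/[O-:8].Clc1cccc([C:2]#[CH:5])c1>>CC(C)[C@@H:9]1[S:3][O:8][CH:5]=[C:2]1c1cccc(Cl)c1`. As drawn, from left to right, this step is a 1,3-dipolar cycloaddition of a sulfine (a thiocarbonyl oxide) to an alkyne.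

Two bonds form, C9-C2 and O8-C5. The drawing joins C9 to the substituted alkyne carbon, C2, and O8 to the terminal one, C5. In the same step C9-S3 drops to a single bond. C2-C5 is drawn as a double bond in the product, and the formal charges on S3 and O8 are gone there. C9, S3, O8, C5 and C2 make up a ring of five atoms, in which C9 keeps the isopropyl group, C2 keeps the chlorophenyl group and C5 keeps its hydrogen.

Two conventions are needed to follow this along the path. Unless something else is named, an energy here is an electronic energy at B3LYP-D3(BJ)/def2-SVP in the gas phase, and a barrier is counted from the complex of the two partners. Charges are IAO charges and bond orders are Wiberg bond orders in the IAO basis.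

What separates C9 from C2 and O8 from C5 near the start of the stretch in which these bonds change? 3% into the stretch of the path in which the bonds change, the electronic energy at B3LYP-D3(BJ)/def2-SVP in the gas phase stands at 8.7 kcal/mol above the complex of the two partners; C9-C2 is 2.72 Å long (bond order 0.05), O8-C5 is 2.39 Å long (0.09).

Where on this path does the transition state lie? The transition state comes at 36% of the stretch of the path in which the bonds change. Judged by how far the bond changes have come, the transition state is early. The path runs in one stage.

How high does the transition state stand? Its height comes out as a barrier of 18.0 kcal/mol in electronic energy above the complex of the two partners at B3LYP-D3(BJ)/def2-SVP in the gas phase. Beside that value stands a barrier of 26.2 kcal/mol in electronic energy above the complex of the two partners at ωB97M-V/def2-TZVP//B3LYP-D3(BJ)/def2-SVP in the gas phase.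

What do C9-C2 and O8-C5 look like on the product side of the transition state? 75% into the stretch of the path in which the bonds change, the electronic energy at B3LYP-D3(BJ)/def2-SVP in the gas phase stands at 14.7 kcal/mol below the complex of the two partners; C9-C2 is 1.95 Å long (bond order 0.77), O8-C5 is 1.46 Å long (0.98).

At 75% of that stretch the path is not yet at its end: the energy there lies 43.0 kcal/mol above the minimum at the product end of the path. The step carries a reaction energy in electronic energy between the minima at the two ends of the path at B3LYP-D3(BJ)/def2-SVP in the gas phase that comes to -57.7 kcal/mol. Oxidised sulfur needs a larger basis than def2-SVP. With the geometries unchanged, a better level, ωB97M-V/def2-TZVP, gives this step a reaction energy of -47.4 kcal/mol.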